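`C1CC1[C:6]([CH:8]=[CH2:3])=[CH2:5].C=C[CH:2]=[O:4]`

Student: How far does the barrier of this cycloaddition depend on the level at which its energy is evaluated?

Tutor: Begin with the bonds. Two bonds have to be made: C3-C2 forms between a methylene end of the diene and the aldehyde carbon, and C5-O4 forms between the other methylene end and the aldehyde oxygen. No bond has to be broken outright. Within the diene `C1CC1[C:6]([CH:8]=[CH2:3])=[CH2:5]`, C3-C8 drops to a single bond, C6-C5 drops to a single bond, and C8-C6 rises to a double bond. In the aldehyde `C=C[CH:2]=[O:4]`, C2-O4 drops to a single bond, while its vinyl group stays as drawn. The cyclopropyl group on C6 is also carried through unchanged. The product is `C=C[C@H:2]1[CH2:3][CH:8]=[C:6](C2CC2)[CH2:5][O:4]1`, a six-membered ring holding one oxygen. At the saddle point the reacting atoms form a ring of six atoms, and the approach is endo.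

The saddle point and the minima on both sides were optimised at B3LYP-D3(BJ)/def2-SVP; every other level is a single point on those geometries. A word on conventions: the level is B3LYP-D3(BJ)/def2-SVP in the gas phase and the energies are given in electronic energy, unless something else is named; a barrier is counted from the separated molecules.

What does leaving the geometry's own level do to the barrier? Take the nearest relative at the start: in electronic energy in the gas phase, the change from B3LYP-D3(BJ)/def2-SVP to B3LYP-D3(BJ)/6-31G(d)//B3LYP-D3(BJ)/def2-SVP moves the barrier, counted from the separated molecules, by 0.4 kcal/mol, which counts as about the same. Then comes a different level with a triple-zeta basis set: in electronic energy in the gas phase, the change from B3LYP-D3(BJ)/def2-SVP to M06-2X/def2-TZVP//B3LYP-D3(BJ)/def2-SVP raises the barrier, counted from the separated molecules, by 5.4 kcal/mol. Going on along the list, in electronic energy in the gas phase, the change from B3LYP-D3(BJ)/def2-SVP to ωB97M-V/def2-TZVP//B3LYP-D3(BJ)/def2-SVP raises the barrier, counted from the separated molecules, by 6.0 kcal/mol. For the final level, in electronic energy in the gas phase, the change from B3LYP-D3(BJ)/def2-SVP to ωB97X-D/6-311+G(d,p)//B3LYP-D3(BJ)/def2-SVP raises the barrier, counted from the separated molecules, by 6.5 kcal/mol.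

How high, then, is the barrier at each of these levels? In the same order as the shifts, with the saddle point and the minima on both sides kept as optimised at B3LYP-D3(BJ)/def2-SVP, the barrier in electronic energy above the separated molecules in the gas phase comes to 22.2 kcal/mol at B3LYP-D3(BJ)/def2-SVP, 21.7 kcal/mol at B3LYP-D3(BJ)/6-31G(d), 27.6 kcal/mol at M06-2X/def2-TZVP, 28.2 kcal/mol at ωB97M-V/def2-TZVP and 28.7 kcal/mol at ωB97X-D/6-311+G(d,p).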